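In `COC(=O)c1ccc([C:2]2=[C:9](C)[CH2:6]O[CH2:8]2)cc1>>COC(=O)c1ccc(-[c:2]2[c:9](C)[cH:6]o[cH:8]2)cc1.[H][H]`, the bonds H6-C6 and C8-H8 have to break and the bond H6-H8 has to form. The step drawn here, read from left to right, is a loss of dihydrogen from a five-membered ring (a 1,4-elimination across the ring).

What do the structures show around those bonds? The ring of the reactant holds C2, C9, C6, C8 and one oxygen atom, five atoms in all. C2 carries the benzene ring with the ester group, and C9 carries the methyl group. H6 sits on C6 and H8 on C8, and both of these carbons are joined to the oxygen. In the ring of the product, C6-C9 and C2-C8 gain double-bond character, and C9-C2 drops to a single bond.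

Where do the structures of the path come from? The saddle point and the minima on both sides were optimised at B3LYP-D3(BJ)/def2-SVP, in gas phase. Every other level is a single-point energy on those structures.

What does each other level do to the barrier? As for the energies, what follows is electronic energy at B3LYP-D3(BJ)/def2-SVP in the gas phase wherever nothing else is named, with each barrier counted from the reactant at its lowest located minimum. Begin with the level that keeps the functional of the geometry and changes the basis set: in electronic energy in the gas phase, the change from B3LYP-D3(BJ)/def2-SVP to B3LYP-D3(BJ)/6-31G(d)//B3LYP-D3(BJ)/def2-SVP raises the barrier, counted from the reactant at its lowest located minimum, by 3.2 kcal/mol. A new functional enters next: in electronic energy in the gas phase, the change from B3LYP-D3(BJ)/def2-SVP to M06-2X/6-311+G(d,p)//B3LYP-D3(BJ)/def2-SVP raises the barrier, counted from the reactant at its lowest located minimum, by 4.6 kcal/mol. That functional on a second basis set comes then: in electronic energy in the gas phase, the change from B3LYP-D3(BJ)/def2-SVP to M06-2X/6-31G(d)//B3LYP-D3(BJ)/def2-SVP raises the barrier, counted from the reactant at its lowest located minimum, by 5.2 kcal/mol. Another functional, on the basis set of the geometry, stands next in line: in electronic energy in the gas phase, the change from B3LYP-D3(BJ)/def2-SVP to PBE0-D3(BJ)/def2-SVP//B3LYP-D3(BJ)/def2-SVP moves the barrier, counted from the reactant at its lowest located minimum, by 0.8 kcal/mol, which counts as about the same. One level remains: in electronic energy in the gas phase, the change from B3LYP-D3(BJ)/def2-SVP to ωB97X-D/def2-TZVP//B3LYP-D3(BJ)/def2-SVP raises the barrier, counted from the reactant at its lowest located minimum, by 4.3 kcal/mol.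

How high is the barrier itself at each of these levels?

Keeping the structures of the saddle point and of the minima on both sides as B3LYP-D3(BJ)/def2-SVP gave them, the barrier in electronic energy above the reactant at its lowest located minimum in the gas phase is 51.1 kcal/mol at B3LYP-D3(BJ)/def2-SVP, 54.3 kcal/mol at B3LYP-D3(BJ)/6-31G(d), 55.7 kcal/mol at M06-2X/6-311+G(d,p), 56.2 kcal/mol at M06-2X/6-31G(d), 50.2 kcal/mol at PBE0-D3(BJ)/def2-SVP and 55.4 kcal/mol at ωB97X-D/def2-TZVP.

And what lies between the two sides of the reaction, level by level, in the same order? For the separate molecules, the calculation has a 14.3 kcal/mol reaction energy in electronic energy between the separate, relaxed molecules of the two sides at B3LYP-D3(BJ)/def2-SVP in the gas phase and a 15.8 kcal/mol reaction energy in electronic energy between the separate, relaxed molecules of the two sides at B3LYP-D3(BJ)/6-31G(d)//B3LYP-D3(BJ)/def2-SVP in the gas phase. Next come a 15.9 kcal/mol reaction energy in electronic energy between the separate, relaxed molecules of the two sides at M06-2X/6-311+G(d,p)//B3LYP-D3(BJ)/def2-SVP in the gas phase and a 16.7 kcal/mol reaction energy in electronic energy between the separate, relaxed molecules of the two sides at M06-2X/6-31G(d)//B3LYP-D3(BJ)/def2-SVP in the gas phase. The remaining two levels give a 17.7 kcal/mol reaction energy in electronic energy between the separate, relaxed molecules of the two sides at PBE0-D3(BJ)/def2-SVP//B3LYP-D3(BJ)/def2-SVP in the gas phase and a 16.4 kcal/mol reaction energy in electronic energy between the separate, relaxed molecules of the two sides at ωB97X-D/def2-TZVP//B3LYP-D3(BJ)/def2-SVP in the gas phase.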